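Handed `CO[C:7](C)=[C:3]=O.Fc1cc(F)cc([CH:5]=[O:6])c1>>CO[C@:7]1(C)[C:3](=O)[O:6][C@H:5]1c1cc(F)cc(F)c1`, a forecaster's first thought would be to ask which atoms should join most readily.

The step drawn here, read from left to right, is a [2+2] cycloaddition of a ketene with a carbonyl compound to a beta-lactone.

Partner A is `CO[C:7](C)=[C:3]=O`, which bears C3 and C7, and partner B is `[O:6]=[CH:5]c1cc(F)cc(F)c1`, which bears C5 and O6. On the left, C7 carries a methoxy group and a methyl group and is doubly bonded to C3, which is in turn doubly bonded to its own oxygen. C5 is the aldehyde carbon, doubly bonded to O6 and attached to a phenyl ring that bears two fluorines. The product is drawn with a four-membered ring. C7-C5 and C3-O6 form in the same step, while C7-C3 drops to a single bond and C5-O6 drops to a single bond.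

The forecaster reasoned that C3 would be the most electrophilic site. It reasoned that O6 would be the best nucleophile present. It therefore expected C3-O6 to run ahead of C7-C5 at the transition state. The forecaster thought the methoxy group would make C7 a better partner for C5. It thought the two fluorines would make the aldehyde a better acceptor. These effects should lower the barrier. The forecaster judged that an aldehyde carbonyl would still be a poor partner for a ketene. It guessed one figure for the barrier and one distance for each forming bond. The forecaster concluded that the transition state would sit central.

What does the climb cost? Barriers are counted from the separated molecules; unless something else is named they are given in electronic energy with zero-point energy, in the gas phase, at ωB97M-V/def2-TZVP//B3LYP-D3(BJ)/def2-SVP. With the saddle point and the minima on both sides kept as optimised at B3LYP-D3(BJ)/def2-SVP, the barrier in electronic energy with zero-point energy above the separated molecules in the gas phase comes to 9.9 kcal/mol at B3LYP-D3(BJ)/def2-SVP, 14.4 kcal/mol at M06-2X/6-31G(d), 17.1 kcal/mol at ωB97X-D/6-311+G(d,p), 17.8 kcal/mol at ωB97X-D/def2-TZVP and 16.2 kcal/mol at ωB97M-V/def2-TZVP. The blind forecast of 27.0 kcal/mol for the barrier in electronic energy with zero-point energy above the separated molecules at ωB97M-V/def2-TZVP//B3LYP-D3(BJ)/def2-SVP in the gas phase came out 10.8 kcal/mol too high.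

And the step as a whole? The calculation arrives at a reaction energy in electronic energy with zero-point energy between the separate, relaxed molecules of the two sides at ωB97M-V/def2-TZVP//B3LYP-D3(BJ)/def2-SVP in the gas phase that comes to -38.4 kcal/mol.

Which frontier orbitals face each other across the smaller gap? The gap from the HOMO of partner B to the LUMO of partner A at B3LYP-D3(BJ)/def2-SVP, 6.0 eV, is larger than the gap from the HOMO of partner A to the LUMO of partner B at B3LYP-D3(BJ)/def2-SVP, 3.1 eV.

What do the new bonds measure at the saddle point? The optimised structure has C3-O6 measuring 1.89 Å at the transition state. The forecast of 1.80 Å for C3-O6 came out 0.09 Å too short, which counts as a hit. Its partner in the ring closure appears with C7-C5 measuring 2.58 Å. The forecast of 2.35 Å for C7-C5 came out 0.23 Å too short. For comparison, the closed ring has C3-O6 measuring 1.37 Å at the product end of the path, beside C7-C5 measuring 1.58 Å.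

Two questions remain: the flow of charge between the molecules and the look of the transition state. By bond order is meant the Wiberg bond order in the IAO basis, by charge the IAO charge, at B3LYP-D3(BJ)/def2-SVP.

On the charge, partner A has given up 0.04 e of charge at the transition state, and partner B has taken up 0.04 e of charge at the transition state.

On the look of the transition state, the computed structure carries a C3-O6 bond order of 0.36 at the transition state and a C7-C5 bond order of 0.16. The bonds of the two starting molecules appear there with a C7-C3 bond order of 1.38 and a C5-O6 bond order of 1.48. C3-O6 has covered 34% of the way to its product bond order, and C7-C5 has covered 16% of the way to its product bond order. The two forming bonds have made 25% of their change in bond order on average. The blind forecast that the transition state would be central does not hold: this is an early transition state.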